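Two molecules stand side by side: `CC(=O)[N-:7][N+:5](C)=[CH2:2]` and `C/[CH:9]=[CH:1]\OC(F)(F)F`. In the left-hand molecule, N7 carries an acetyl group and a formal negative charge, N5 carries a methyl group and a formal positive charge, and C2 is a methylene end joined to N5 by a double bond. In the right-hand molecule, the two carbons of the double bond each hold one group: C9 bears a methyl group and C1 a trifluoromethoxy group.

As a whole, the step is drawn as `CC(=O)[N-:7][N+:5](C)=[CH2:2].C/[CH:9]=[CH:1]\OC(F)(F)F>>CC(=O)[N:7]1[N:5](C)[CH2:2][C@H:9](C)[C@@H:1]1OC(F)(F)F`. As drawn, from left to right, this step is a 1,3-dipolar cycloaddition of an azomethine imine to an alkene. C2-C9 forms and N7-C1 forms. C2-N5 drops to a single bond, and C9-C1 drops to a single bond. In the product, N5, C2, C9, C1 and N7 make up a five-membered ring.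

Where do the structures of this path come from? The saddle point, of exo shape with methyl as the reference group, and the minima on both sides were optimised at B3LYP-D3(BJ)/def2-SVP in the gas phase. Every other level in this text is a single point on those geometries. Two questions stay open. How high is the barrier, and how far does its number differ from level to level?

The setting, unless another is named: electronic energy, B3LYP-D3(BJ)/def2-SVP, the gas phase, with a barrier measured from the separated molecules. On its own geometries, the step faces a barrier of 6.7 kcal/mol above the separated molecules, in electronic energy at B3LYP-D3(BJ)/def2-SVP in the gas phase. The calculation finds a -50.0 kcal/mol reaction energy between the separate, relaxed molecules of the two sides, in electronic energy at B3LYP-D3(BJ)/def2-SVP in the gas phase.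

The same structures now go to M06-2X/6-31G(d). What barrier comes out? The step faces a barrier of 8.7 kcal/mol above the separated molecules, in electronic energy at M06-2X/6-31G(d)//B3LYP-D3(BJ)/def2-SVP in the gas phase. It comes with a -56.0 kcal/mol reaction energy between the separate, relaxed molecules of the two sides, in electronic energy at M06-2X/6-31G(d)//B3LYP-D3(BJ)/def2-SVP in the gas phase. Going from B3LYP-D3(BJ)/def2-SVP to M06-2X/6-31G(d)//B3LYP-D3(BJ)/def2-SVP, in electronic energy in the gas phase, raises the barrier, counted from the separated molecules, by 2.0 kcal/mol.

What stands at M06-2X/6-311+G(d,p), on those same structures? The step has a barrier of 10.8 kcal/mol above the separated molecules, in electronic energy at M06-2X/6-311+G(d,p)//B3LYP-D3(BJ)/def2-SVP in the gas phase. Its two ends are separated by a -51.8 kcal/mol reaction energy between the separate, relaxed molecules of the two sides, in electronic energy at M06-2X/6-311+G(d,p)//B3LYP-D3(BJ)/def2-SVP in the gas phase. Going from B3LYP-D3(BJ)/def2-SVP to M06-2X/6-311+G(d,p)//B3LYP-D3(BJ)/def2-SVP, in electronic energy in the gas phase, raises the barrier, counted from the separated molecules, by 4.1 kcal/mol.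

The third basis set with this name in front brings us to M06-2X/def2-TZVP. The step faces a barrier of 13.4 kcal/mol above the separated molecules, in electronic energy at M06-2X/def2-TZVP//B3LYP-D3(BJ)/def2-SVP in the gas phase. It comes with a -48.5 kcal/mol reaction energy between the separate, relaxed molecules of the two sides, in electronic energy at M06-2X/def2-TZVP//B3LYP-D3(BJ)/def2-SVP in the gas phase. Going from B3LYP-D3(BJ)/def2-SVP to M06-2X/def2-TZVP//B3LYP-D3(BJ)/def2-SVP, in electronic energy in the gas phase, raises the barrier, counted from the separated molecules, by 6.7 kcal/mol.

Two further levels remain, and ωB97X-D/6-311+G(d,p) is the next one to ask. The step has a barrier of 11.6 kcal/mol above the separated molecules, in electronic energy at ωB97X-D/6-311+G(d,p)//B3LYP-D3(BJ)/def2-SVP in the gas phase. Its two ends are separated by a -52.9 kcal/mol reaction energy between the separate, relaxed molecules of the two sides, in electronic energy at ωB97X-D/6-311+G(d,p)//B3LYP-D3(BJ)/def2-SVP in the gas phase. Going from B3LYP-D3(BJ)/def2-SVP to ωB97X-D/6-311+G(d,p)//B3LYP-D3(BJ)/def2-SVP, in electronic energy in the gas phase, raises the barrier, counted from the separated molecules, by 4.9 kcal/mol.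

And at ωB97M-V/def2-TZVP, the last level asked? The step faces a barrier of 12.5 kcal/mol above the separated molecules, in electronic energy at ωB97M-V/def2-TZVP//B3LYP-D3(BJ)/def2-SVP in the gas phase. It comes with a -51.9 kcal/mol reaction energy between the separate, relaxed molecules of the two sides, in electronic energy at ωB97M-V/def2-TZVP//B3LYP-D3(BJ)/def2-SVP in the gas phase. Going from B3LYP-D3(BJ)/def2-SVP to ωB97M-V/def2-TZVP//B3LYP-D3(BJ)/def2-SVP, in electronic energy in the gas phase, raises the barrier, counted from the separated molecules, by 5.8 kcal/mol.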